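`COC(=O)[CH:1]=[N+:3]=[N-:2].C[C:7]#[C:6]C=O`

Reading the drawing before anything else. C1 carries one hydrogen and the methyl ester group, and it is bonded to N3, which stands between C1 and the terminal N2. On the alkyne, C7 bears the methyl group and C6 bears the aldehyde group. The step as drawn: `COC(=O)[CH:1]=[N+:3]=[N-:2].C[C:7]#[C:6]C=O>>COC(=O)[C@@H:1]1[N:3]=[N:2][C:6](C=O)=[C:7]1C`. The step drawn here, read from left to right, is a 1,3-dipolar cycloaddition of a diazo compound to an alkyne. C1-C7 forms and N2-C6 forms. The product ring has five atoms: C1, N3, N2, C6 and C7. C1-N3 drops to a single bond, and C6-C7 drops from a triple to a double bond. The ring keeps the aldehyde group on C6 and the methyl group on C7, and C1 keeps the ester group.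

From the structures, the forecaster reasoned that the ester group should make the diazo carbon less nucleophilic and push the barrier up. It expected the aldehyde group to pull the barrier back down. It also expected the methyl group on C7 to leave the alkyne slightly less electron-poor. For the energy of the whole step, the forecaster reasoned that trading two pi bonds for two new sigma bonds should supply the driving force. It expected the ester group to give some of that back, since its conjugation with the former diazo carbon would be lost at a tetrahedral C1.

Now the height of the step. Unless the sentence names something else, read every energy as electronic energy at ωB97M-V/def2-TZVP on geometries from B3LYP-D3(BJ)/def2-SVP in the gas phase and every barrier as measured from the separated molecules. The calculation finds a 17.1 kcal/mol barrier in electronic energy above the separated molecules at ωB97M-V/def2-TZVP//B3LYP-D3(BJ)/def2-SVP in the gas phase. The blind forecast of 14.0 kcal/mol for the barrier in electronic energy above the separated molecules at ωB97M-V/def2-TZVP//B3LYP-D3(BJ)/def2-SVP in the gas phase came out 3.1 kcal/mol too low.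

Next, the kind of energy. Zero-point energy is the vibrational energy that a molecule keeps even at absolute zero. With it included, the saddle point comes to an 18.3 kcal/mol barrier in electronic energy with zero-point energy above the separated molecules at ωB97M-V/def2-TZVP//B3LYP-D3(BJ)/def2-SVP in the gas phase. Enthalpy brings a 17.7 kcal/mol barrier in enthalpy above the separated molecules at ωB97M-V/def2-TZVP//B3LYP-D3(BJ)/def2-SVP in the gas phase. Free energy stands at a 31.5 kcal/mol barrier in free energy (harmonic, 1 atm) above the separated molecules at ωB97M-V/def2-TZVP//B3LYP-D3(BJ)/def2-SVP in the gas phase. The treatment of low modes gives a 31.8 kcal/mol barrier in free energy (low modes after Grimme, 1 atm) above the separated molecules at ωB97M-V/def2-TZVP//B3LYP-D3(BJ)/def2-SVP in the gas phase. The change of standard state yields a 29.6 kcal/mol barrier in free energy (harmonic, 1 M) above the separated molecules at ωB97M-V/def2-TZVP//B3LYP-D3(BJ)/def2-SVP in the gas phase and a 29.9 kcal/mol barrier in free energy (low modes after Grimme, 1 M) above the separated molecules at ωB97M-V/def2-TZVP//B3LYP-D3(BJ)/def2-SVP in the gas phase.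

Now the same geometries at other levels. Side by side, the barrier in electronic energy above the separated molecules in the gas phase, always with the saddle point and the minima on both sides as optimised at B3LYP-D3(BJ)/def2-SVP, comes to 13.2 kcal/mol at B3LYP-D3(BJ)/def2-SVP, 11.6 kcal/mol at B3LYP-D3(BJ)/6-31G(d), 12.3 kcal/mol at PBE0-D3(BJ)/def2-SVP and 17.1 kcal/mol at ωB97M-V/def2-TZVP. Measured against the level of the geometry, in electronic energy in the gas phase, the change from B3LYP-D3(BJ)/def2-SVP to B3LYP-D3(BJ)/6-31G(d)//B3LYP-D3(BJ)/def2-SVP lowers the barrier, counted from the separated molecules, by 1.6 kcal/mol. As for the switch of functional, in electronic energy in the gas phase, the change from B3LYP-D3(BJ)/def2-SVP to PBE0-D3(BJ)/def2-SVP//B3LYP-D3(BJ)/def2-SVP moves the barrier, counted from the separated molecules, by 0.9 kcal/mol: the two values count as about the same.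

Last, where the step leads. The path ends with a -40.0 kcal/mol reaction energy in electronic energy between the minima at the two ends of the path at ωB97M-V/def2-TZVP//B3LYP-D3(BJ)/def2-SVP in the gas phase. The same ends show a -34.5 kcal/mol reaction energy in electronic energy between the minima at the two ends of the path at B3LYP-D3(BJ)/def2-SVP in the gas phase. The two sides show a -50.3 kcal/mol reaction energy in electronic energy between the separate, relaxed molecules of the two sides at ωB97M-V/def2-TZVP//B3LYP-D3(BJ)/def2-SVP in the gas phase. The blind forecast of -46.0 kcal/mol for the reaction energy in electronic energy between the separate, relaxed molecules of the two sides at ωB97M-V/def2-TZVP//B3LYP-D3(BJ)/def2-SVP in the gas phase came out 4.3 kcal/mol too high.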